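`C[C:7]([CH3:6])=[C:5](C)[CH-:3][N+:4]#[C:8]C#N>>C[C:7](=[CH2:6])/[C:5](C)=[CH:3]\[N:4]=[CH:8]\C#N`

`C[C:7]([CH3:6])=[C:5](C)[CH-:3][N+:4]#[C:8]c1cccc(Cl)c1>>C[C:7](=[CH2:6])/[C:5](C)=[CH:3]\[N:4]=[CH:8]\c1cccc(Cl)c1`

Each of the two reactions drawn here, read from left to right, is a [1,6] shift of hydrogen from a methyl group, cis to the dipole on the far carbon of the vinyl group, to the nitrile carbon of a C-vinyl nitrile ylide, giving a 2-azatriene.

The same six-atom chain runs through the cyano member and the 3-chlorophenyl member: C6, C7, C5, C3, N4 and C8, in that sequence. In each ylide C7 carries two methyl groups, one of them C6, which bears H6 among its hydrogens, and C7 is double-bonded to C5. C5 carries a further methyl group and is bonded to C3, which bears one hydrogen and the formal negative charge. N4 bears the formal positive charge and is triple-bonded to C8. In both reactions H6-C8 forms and H6-C6 breaks, and H6 thereby passes from one end of the chain to the other. In the same step C6-C7 rises to a double bond, C7-C5 drops to a single bond and C5-C3 rises to a double bond. The link between N4 and C8, drawn triple in the ylide, is drawn double in the product, and the formal charges on C3 and N4 are gone. One group is changed, and it sits on C8, the atom that gains the bond to H6. In the cyano member C8 carries a cyano group, bonded through its carbon; in the 3-chlorophenyl member C8 carries a benzene ring, bonded through a ring carbon, with chlorine at the meta position. Each product is a neutral azatriene whose chain holds three double bonds, with C6 as a methylene end and with C8 carrying the former H6 beside the changed group.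

The zero of both barriers is the reactant at its lowest located minimum; one set of geometries, from the gas phase, serves both media; the barriers are given in electronic energy, all of them at B3LYP-D3(BJ)/def2-SVP; two barriers that lie 1.0 kcal/mol or less apart count as too close to call.

In the gas phase one finds a barrier of 13.9 kcal/mol for the cyano member and of 11.4 kcal/mol for the 3-chlorophenyl member; the gap is 2.5 kcal/mol, and the lower barrier is the 3-chlorophenyl member's.

In a conductor-like polarizable continuum model of toluene the barrier is 14.7 kcal/mol for the cyano member and 12.1 kcal/mol for the 3-chlorophenyl member; the 3-chlorophenyl member's is the lower by 2.6 kcal/mol.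

The change from the gas phase to the conductor-like model of toluene moves the cyano member's barrier by +0.8 kcal/mol and the 3-chlorophenyl member's by +0.7 kcal/mol: the gap (the 3-chlorophenyl member's barrier less the cyano member's) goes from -2.5 kcal/mol to -2.6 kcal/mol and so moves by 0.1 kcal/mol.

Taking the counted pairs of the class together, 123 pairs of 113 reactions, the sizes of the moves have these medians: 0.6 kcal/mol for a barrier, 0.1 kcal/mol for a gap; for eight of ten gaps the move is 0.3 kcal/mol or less; of the 40 pairs with a called gap in the gas phase the order is the same in the conductor-like model of toluene for 35, the other way round for none and too close to call for 5; this pair is one of those counted.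

With a further pair of the class in view, the gap in the gas phase stands for the gap in the conductor-like model of toluene, give or take 0.3 kcal/mol in eight cases of ten; a barrier by itself moves by 0.6 kcal/mol in the median, at least twice as far as a gap (0.1 kcal/mol); these numbers leave aside how near the continuum model comes to the truth.

With 0.1 kcal/mol, the move of this pair's gap lies within the allowance of 0.3 kcal/mol; the pair's order holds: the 3-chlorophenyl member has the lower barrier in the gas phase and in the conductor-like model of toluene.

How often such an estimate holds was counted on some computed cases of the class; for further cases it may hold less often.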